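Here is the drawing: `O=C1C[C@@]([C@@H]([C@H](O)[C@@H]1O)F)(O)[C@@]([NH2+:7]CCC)(OCC(F)(F)F)[O-:9].[O:5]=[c:3]1[nH:10]cccc1>>F[C@@H]1[C@@H]([C@@H](C(=O)C[C@@]1(O)[C@@](OCC(F)(F)F)([OH:9])[NH:7]CCC)O)O.c1[n:10][c:3](ccc1)[OH:5]`. I read the bonds off it. O9-H10 forms. H7-O5 forms. N7-H7 breaks. N10-H10 breaks. That makes two bonds formed and two broken, and each of them ends on H10 or H7. As drawn, the step is a proton relay by way of 2-pyridone which converts a zwitterionic tetrahedral adduct into the neutral form.

Now the neighbours of these atoms. In the substrate, N7 carries the positive charge, a propyl chain and H7. O9 carries the negative charge. N7 and O9 are bonded to the same carbon. That carbon also bears the trifluoroethoxy group and a ring carbon with a hydroxyl group. In the pyridone, N10 holds H10, and C3 stands between N10 and O5. O5 is drawn double-bonded to C3. In the products, the former H10 is bonded to O9, the former H7 is bonded to O5, and O5-C3 is drawn single. The products carry no formal charges.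

So I have two hydrogens between two molecules, and I have questions. How long are the two bonds that break, before anything happens? How do the four bonds look at the saddle point? Which forming bond is the shorter there? Which breaking bond has stretched further? How large is the barrier?

I begin with the reactant side. The computation returns N7-H7 at 1.05 Å at the start of the path and an N10-H10 distance of 1.05 Å at the reactant end.

I turn to the saddle point and take the forming pair. O9-H10 at the transition state, 1.19 Å, is shorter than H7-O5, 1.32 Å.

Now the breaking pair. N7-H7 in the transition structure, 1.19 Å, is shorter than N10-H10, 1.30 Å.

Lengths alone leave me short of a measure for how much bond is present. For that measure, the Wiberg bond orders stem from GFN2-xTB. On the forming side, the saddle point has a bond order of 0.45 for O9-H10 at the saddle and a bond order of 0.33 for H7-O5. On the breaking side, I read a bond order of 0.55 for N7-H7 and a bond order of 0.42 for N10-H10.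

And O5-C3, drawn double on one side and single on the other? Here the structure shows a bond order of 1.32 for O5-C3.

That leaves the energy. For all of it, counting starts at the starting minimum, with gas-phase free energy (298 K, 1 atm, low modes after Grimme), unless said otherwise; at the reactant end the molecules form one complex. A neural network potential named OrbMol v2 provided both energies and geometries. For this step I write down a barrier that comes to 1.3 kcal/mol. One starting conformer underlies the barrier.

Where does the step finish? I note a reaction energy that comes to -3.0 kcal/mol between the path's two minima, with the products together as one complex. The potential was fitted to ωB97M-V with def2-TZVPD. A correction fitted to DFT on similar steps lowered the energy of the saddle point by three tenths of a kcal/mol.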